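All the forecaster could see was the drawing, the list of bonds that change, the level of theory and the medium; no number from the calculation reached it. The step on the page is `CO[C:8]1=[C:6](C(F)(F)F)[C@H:3]2CC[C@@H:4]1[C:5]2=[O:2]>>CO[C:8]1=[CH:4]CC[CH:3]=[C:6]1C(F)(F)F.[C-:5]#[O+:2]`. The step drawn here, read from left to right, is a cheletropic loss of carbon monoxide from a cyclic ketone to a diene.

Start with the reactant, the way you would read any drawing before touching a flask. C5 is the carbonyl carbon. It carries O2 and forms a one-atom bridge between C3 and C4. Those two bridgeheads are also joined by a two-carbon chain and, on the other side, through the double bond between C6 and C8. C3 is bonded to C6, which bears the trifluoromethyl group. C4 is bonded to C8, which bears the methoxy group. Each bridgehead carries one hydrogen and still has it in the product.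

What has to happen to get from left to right? C3-C5 breaks and C4-C5 breaks, and C5 leaves with O2 as carbon monoxide. C3-C6 rises to a double bond. C8-C4 rises to a double bond. C6-C8 drops to a single bond. C5-O2 rises to a triple bond. The two methylene carbons of the chain stay out of the list of changes. The product keeps a six-membered ring with two double bonds in it. Reading along the new diene from C4 to C3, the atoms run C4, C8, C6, C3, so both groups end up on its two inner carbons.

The forecaster reasoned that shedding so small and so stable a molecule would make the step strongly favourable. The forecaster thought a bridged ketone of this kind would be fragile. It expected a low barrier on both counts. The forecaster argued that the groups on the alkene would make the two breaking bonds unequal. It thought of the methoxy group on C8 as a strong donor next to C4. It thought of the trifluoromethyl group on C6 as a strong acceptor next to C3. It reasoned that the acceptor side would better tolerate the electron density developing at C3. The forecaster expected C3-C5 to be the longer bond at the transition state. C4-C5 should still be clearly stretched. The forecaster concluded that so strong a driving force would bring the transition state early. Neither bond would then be close to full separation.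

Now to the calculation, and its ground rules: what follows is electronic energy at ωB97M-V/def2-TZVP on geometries from B3LYP-D3(BJ)/def2-SVP in the gas phase wherever nothing else is named, with each barrier counted from the reactant at its lowest located minimum. How high is the climb? It comes out as a barrier of 37.1 kcal/mol in electronic energy above the reactant at its lowest located minimum at ωB97M-V/def2-TZVP//B3LYP-D3(BJ)/def2-SVP in the gas phase. The blind forecast of 14.0 kcal/mol for the barrier in electronic energy above the reactant at its lowest located minimum at ωB97M-V/def2-TZVP//B3LYP-D3(BJ)/def2-SVP in the gas phase came out 23.1 kcal/mol too low. For the two sides of the equation, the calculation gives a reaction energy of 5.2 kcal/mol in electronic energy between the separate, relaxed molecules of the two sides at ωB97M-V/def2-TZVP//B3LYP-D3(BJ)/def2-SVP in the gas phase. The guess that the step would be strongly favourable does not hold in electronic energy at this level.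

Next, the geometry of the two bonds to C5. They begin with C3-C5 measuring 1.54 Å at the reactant end of the path and C4-C5 measuring 1.55 Å. Up the path, the optimised structure has C3-C5 measuring 2.03 Å at the transition state. The forecast of 2.05 Å for C3-C5 came out 0.02 Å too long, which counts as a hit. The other breaking bond shows C4-C5 measuring 2.15 Å. The forecast of 1.85 Å for C4-C5 came out 0.30 Å too short. The guess that C3-C5 would be the longer bond at the transition state does not hold: C4-C5 is the longer one.

Distances are one way to follow the change, and electron sharing between atoms is another. By bond order is meant the Wiberg bond order in the IAO basis, by charge the IAO charge, at B3LYP-D3(BJ)/def2-SVP. The two bonds to C5 stand at a bond order of 0.44 for C3-C5 at the transition state and a bond order of 0.37 for C4-C5. Around the ring, the same structure has a bond order of 1.34 for C3-C6, a bond order of 1.35 for C8-C4 and a bond order of 1.29 for C6-C8. The link to oxygen stands at a bond order of 2.23 for C5-O2.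

How far have the bonds to C5 come by this point? C3-C5 has made 53% of its change in bond order, and C4-C5 has made 60% of its change in bond order. The two breaking bonds have made 56% of their change in bond order on average. The path has a single stage, with a synchronicity of 0.94 at the transition state. On where the saddle point sits along that path, the blind forecast that the transition state would be early does not hold: the saddle point is central.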